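Here is the step as drawn, and your task is to find the bonds that have to be made and broken: `COC(=O)[c:11]1[n:5][n:6][cH:9][n:4][n:8]1.CC(=O)[C:2]#[CH:1]>>COC(=O)[C@:11]12[N:5]=[N:6][C@H:9]([N:4]=[N:8]1)[C:2](C(C)=O)=[CH:1]2`. The step drawn here, read from left to right, is a Diels-Alder reaction of an azine with an alkyne. Which bonds are new? C11-C1 and C9-C2, two carbon-carbon bonds that neither reactant contains. Which are gone? No link between two atoms is lost in the drawing; what changes among the existing links is their order.

What are the molecules on the left? The azine `COC(=O)c1nncnn1` is a six-membered ring of four nitrogens and two carbons, with a methyl ester group on one ring carbon and a hydrogen on the other. Its partner, the alkyne `C#CC(C)=O`, has a hydrogen at one end of the triple bond and an acetyl group at the other.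

Now look at the reacting atoms. C11 carries the ester group, and its new partner C1 carries a hydrogen. C9 carries a hydrogen, and its new partner C2 carries the acetyl group.

What happens to the existing links? C11-N5 and C11-N8 drop to single bonds, as do N6-C9 and N4-C9. N5-N6 and N8-N4 rise to double bonds. C1-C2, a triple bond in the alkyne, drops to a double bond.

And what stands on the right? The product is the bicycle `COC(=O)[C@:11]12[CH:1]=[C:2](C(C)=O)[C@H:9]([N:6]=[N:5]1)[N:4]=[N:8]2`. You can read C11 and C9 as its bridgeheads, joined by three two-atom bridges: N5-N6, N8-N4 and C1-C2, with the acetyl group on the carbon bridge.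

By reaction energy is meant the difference between the separate, relaxed molecules of the two sides; both levels are run on one set of geometries, from B3LYP-D3(BJ)/def2-SVP; electronic energies in the gas phase are used throughout. The reaction energy of this step is -42.5 kcal/mol at B3LYP/def2-SVP, -51.1 kcal/mol at B3LYP-D3(BJ)/def2-SVP; that is a shift of -8.6 kcal/mol. In this class, with 182 steps counted, the shift has a median of -8.8 kcal/mol, eight of ten from -11.0 kcal/mol to -6.9 kcal/mol; among those counted, this step lies inside that span. With a further step of this class in hand, take 8.8 kcal/mol off its reaction energy at B3LYP/def2-SVP to estimate the one at B3LYP-D3(BJ)/def2-SVP, give or take 2.2 kcal/mol, as far as that span reaches from the median; that margin is on the change of level alone. Worked on this step, -42.5 kcal/mol less 8.8 kcal/mol makes -51.3 kcal/mol; the value computed at B3LYP-D3(BJ)/def2-SVP is -51.1 kcal/mol; the difference, 0.2 kcal/mol, is inside the margin; if the 8.8 kcal/mol is left out, the gap comes to 8.6 kcal/mol.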